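`C=[C:1]([C:9](C)=[O:6])[CH3:8].C[OH:5]`

What does methanol do to this unsaturated ketone, and how high is the barrier? Start from the ring of six reacting atoms at the saddle point, C1, C8, C9, O6, H5 and O5, in this reaction: `C=[C:1]([C:9](C)=[O:6])[CH3:8].C[OH:5]>>C=[C:1]([O:5]C)[C:9](C)([OH:6])[CH3:8]`. A carbon-carbon bond forms, a carbon-oxygen bond forms, a hydrogen-oxygen bond forms, a carbon-carbon bond breaks, a hydrogen-oxygen bond breaks and a carbon-oxygen double bond becomes a single bond: this pattern the step shares with the other members of its class, steps that start from two molecules, all from a public data set, all recomputed at one level. For the class it counts which bonds change and which of them share an atom, nothing else in the molecules; no member has more than 10 non-hydrogen atoms. Now take the drawing atom by atom. In the ketone, the carbonyl carbon C9 is bonded to the oxygen O6, to an unlabelled methyl group and to C1. C1 is an alkene carbon: a double bond joins it to a methylene end, and a single bond joins it to the methyl carbon C8. In methanol, the oxygen O5 bears a methyl group and the hydrogen H5. Three bonds form and two break. C8-C1 breaks and C9-C8 forms, which places the methyl carbon C8 on the carbonyl carbon C9. C1-O5 forms, joining the methanol oxygen to the alkene carbon. O5-H5 breaks and O6-H5 forms, placing H5 on the carbonyl oxygen, and C9-O6 drops to a single bond. The product is an enol ether and a tertiary alcohol in one molecule: C1 now bears a methoxy group, and C9 bears a hydroxyl group and two methyl groups. Measured from the separated molecules, the two barriers share one level, B3LYP-D3(BJ)/def2-SVP, which also gave geometries and harmonic frequencies; each gas counts as ideal, 1 atm, 298.15 K; in this class two molecules meet at the saddle point. A free energy of activation holds more than the electronic barrier: the changes in zero-point energy and thermal enthalpy, and the entropy change times minus the temperature. This step's barrier goes from 77.2 kcal/mol in electronic energy to 85.8 kcal/mol in free energy: by +8.6 kcal/mol. Taken alone the entropy term amounts to +10.4 kcal/mol; joining two freely moving molecules into one unit at the saddle point trades translation and rotation for vibration. 33 of this class's steps give a median correction of +10.9 kcal/mol; their middle four fifths span +9.7 kcal/mol to +11.7 kcal/mol; the step told here lies under that range. Adding 10.9 kcal/mol to the electronic barrier of each of these steps gave the one in free energy to within 1.2 kcal/mol in at least four cases in five: the margin to keep. 77.2 kcal/mol plus 10.9 kcal/mol makes 88.1 kcal/mol; computed: 85.8 kcal/mol; the gap, 2.3 kcal/mol, lies outside the margin.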